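What does the barrier of this step come to in two kinds of calculation, and what do I allow for on a next step of its class?

Start with what sits at the reacting atoms, and read it from the reaction as drawn: `N#Cc1cccc(/[C:1](=[CH:9]/[CH:3]=[CH2:7])[CH:6]=[CH2:4])c1>>N#Cc1cccc([C:1]2=[CH:6][CH2:4][CH2:7][CH:3]=[CH:9]2)c1`. As drawn, from left to right, this step is a 6 pi electrocyclic ring closure.

The reacting atoms are six carbons of one open chain, running C4, C6, C1, C9, C3, C7. Along that chain, double bonds alternate with single bonds: C6-C4, C1-C9 and C3-C7 are drawn double, C1-C6 and C3-C9 are drawn single. C1 carries the one substituent on the chain, a benzene ring whose cyano group stands meta to C1. C6, C9 and C3 each bear one hydrogen. C4 and C7 are the two methylene ends, each with two hydrogens and no other group. The double bond C1-C9 is drawn with C6 and C3 cis to each other.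

Now the changes. One new bond forms, C7-C4, between the two chain ends, and no bond breaks. C6-C4 drops to a single bond, C1-C9 drops to a single bond, and C3-C7 drops to a single bond. C1-C6 rises to a double bond, and C3-C9 rises to a double bond. Every hydrogen stays on its carbon, and the benzene ring and its cyano group are drawn the same on both sides.

The product is a cyclohexadiene, a six-membered ring of carbon atoms. C4 and C7 are now neighbouring methylene groups of that ring, and C1 bears the benzene ring on a ring double bond.

Gas phase, electronic energies, barriers from the reactant at its lowest located minimum; the geometries come from B3LYP-D3(BJ)/def2-SVP. At M06-2X/def2-TZVP this step's barrier is 29.2 kcal/mol, at ωB97M-V/def2-TZVP 29.2 kcal/mol: a move by 0.0 kcal/mol. In its class, 171 steps computed alike, the same change comes to -0.4 kcal/mol in the median and to between -1.0 kcal/mol and +0.2 kcal/mol in eight of ten: this step lies inside that span. The class's median move, -0.4 kcal/mol, is small: what counts on a next step of this class computed alike is the allowance: the barrier at M06-2X/def2-TZVP with the median added came within 0.6 kcal/mol of the barrier at ωB97M-V/def2-TZVP in eight of ten or more of these steps. Held against this step: the sum, 28.8 kcal/mol, lies 0.4 kcal/mol from the barrier at ωB97M-V/def2-TZVP, 29.2 kcal/mol: inside the allowance.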